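`C=C[C:3]12N[N:5]1[C:4](N)=[CH:2]2`

The step breaks one bond, C3-N5, and forms none. In the reactant `C=C[C:3]12N[N:5]1[C:4](N)=[CH:2]2` the carbon C3 carries the vinyl group and is shared by two small rings. One is a three-membered ring made of C3, N5 and the nitrogen that bears a hydrogen. The other is a four-membered ring made of C3, C2, C4 and N5. The bond C3-N5 is the edge common to both rings. When C3-N5 breaks, the two rings merge into a single five-membered ring, in which C3 is still joined to the nitrogen bearing hydrogen, that nitrogen to N5, N5 to C4, C4 to C2 and C2 back to C3. The remaining ring bonds are redrawn in the same step. C3-C2, a single bond in the reactant, gains double-bond character. C4-N5, also drawn single in the reactant, gains double-bond character as well. C2-C4, a double bond in the reactant, loses some of its double-bond character. The amino group on C4 and the vinyl group on C3 keep their places, and no hydrogen moves. The product is `C=C[c:3]1[nH][n:5][c:4](N)[cH:2]1`, with the same atoms and one ring in place of two.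

The saddle point for this ring opening and the minima on both sides of it were optimised at B3LYP-D3(BJ)/def2-SVP; every other level named below is a single point on those geometries. Two questions are then open. How high is the barrier for breaking the shared edge, and how much energy separates the two minima? And how do these numbers differ from one level to another? On the convention for what comes next: barriers are counted from the minimum at the reactant end of the path; unless something else is named they are given in electronic energy, in the gas phase, at B3LYP-D3(BJ)/def2-SVP. For the opening of the bicycle the optimisation level yields a barrier of 16.3 kcal/mol in electronic energy above the minimum at the reactant end of the path at B3LYP-D3(BJ)/def2-SVP in the gas phase. Between the bicyclic minimum and the five-membered ring there is a reaction energy in electronic energy between the minima at the two ends of the path at B3LYP-D3(BJ)/def2-SVP in the gas phase that comes to -82.9 kcal/mol.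

The nearest variation leaves out the dispersion correction and keeps all else. This single point has a barrier of 16.5 kcal/mol in electronic energy above the minimum at the reactant end of the path at B3LYP/def2-SVP//B3LYP-D3(BJ)/def2-SVP in the gas phase, and at B3LYP-D3(BJ)/def2-SVP, in electronic energy, the D3(BJ) dispersion term moves the barrier, counted from the minimum at the reactant end of the path, by 0.2 kcal/mol, which counts as about the same. The same level has a reaction energy in electronic energy between the minima at the two ends of the path at B3LYP/def2-SVP//B3LYP-D3(BJ)/def2-SVP in the gas phase that comes to -82.5 kcal/mol.

Next come the two levels with the other basis set. One of them finds a barrier of 21.0 kcal/mol in electronic energy above the minimum at the reactant end of the path at M06-2X/def2-TZVP//B3LYP-D3(BJ)/def2-SVP in the gas phase. Against the geometry's own level, in electronic energy in the gas phase, the change from B3LYP-D3(BJ)/def2-SVP to M06-2X/def2-TZVP//B3LYP-D3(BJ)/def2-SVP raises the barrier, counted from the minimum at the reactant end of the path, by 4.8 kcal/mol. For the two minima it has a reaction energy in electronic energy between the minima at the two ends of the path at M06-2X/def2-TZVP//B3LYP-D3(BJ)/def2-SVP in the gas phase that comes to -75.6 kcal/mol.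

The remaining level yields a barrier of 19.2 kcal/mol in electronic energy above the minimum at the reactant end of the path at ωB97M-V/def2-TZVP//B3LYP-D3(BJ)/def2-SVP in the gas phase. With it goes a reaction energy in electronic energy between the minima at the two ends of the path at ωB97M-V/def2-TZVP//B3LYP-D3(BJ)/def2-SVP in the gas phase that comes to -75.2 kcal/mol. As for the shift, in electronic energy in the gas phase, the change from B3LYP-D3(BJ)/def2-SVP to ωB97M-V/def2-TZVP//B3LYP-D3(BJ)/def2-SVP raises the barrier, counted from the minimum at the reactant end of the path, by 2.9 kcal/mol.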